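`N#Cc1ccc(/[CH:4]=[CH:1]\[CH2:8][N:3]=[N+:9]=[N-:6])cc1>>N#Cc1ccc([C@H:4]([CH:1]=[CH2:8])[N:6]=[N+:9]=[N-:3])cc1`

`CC(C)(C)/[CH:4]=[CH:1]\[CH2:8][N:3]=[N+:9]=[N-:6]>>CC(C)(C)[C@H:4]([CH:1]=[CH2:8])[N:6]=[N+:9]=[N-:3]`

Each of the two reactions drawn here, read from left to right, is a [3,3]-sigmatropic shift of an allylic azide (Winstein rearrangement).

The 4-cyanophenyl member and the tert-butyl member share one core: a chain of three carbons, C4, C1 and C8, with a double bond C1-C4 drawn cis, and an azide of three nitrogens, N3, N9 and N6, joined to the methylene carbon C8 through N3. The same changes run in both reactions. The terminal nitrogen N6 bonds to C4, so N6-C4 forms, and N3-C8 breaks in the same step. C1-C4 drops to a single bond and C8-C1 rises to a double bond, so the carbon-carbon double bond shifts to the other end of the chain. The one group that is changed sits directly on C4, an atom that gains a bond. In the 4-cyanophenyl member it is a benzene ring with a cyano group para to C4; in the tert-butyl member it is a carbon bearing three methyl groups. Each product is again an allylic azide, attached through N6, with N3 as its free terminal nitrogen. Its C4 is a stereocentre as drawn, bearing hydrogen, the changed group, N6 and a vinyl group made of C1 and C8.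

The zero of both barriers is the reactant at its lowest located minimum; every barrier below is computed at B3LYP-D3(BJ)/def2-SVP in the gas phase; the geometries come from B3LYP-D3(BJ)/def2-SVP for both kinds of energy, the harmonic frequencies from the same level; gaps of 1.0 kcal/mol or less are left uncalled; a free energy here means 298.15 K and an ideal gas at 1 atm for every molecule.

In electronic energy the calculation gives 26.9 kcal/mol for the 4-cyanophenyl member and 24.3 kcal/mol for the tert-butyl member; between the two lies a gap of 2.6 kcal/mol, the tert-butyl member being the lower.

The 4-cyanophenyl member's barrier stands at 26.6 kcal/mol and the tert-butyl member's at 24.2 kcal/mol in free energy, a gap of 2.4 kcal/mol with the tert-butyl member as the lower.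

The change from electronic energy to free energy moves the 4-cyanophenyl member's barrier by -0.3 kcal/mol and the tert-butyl member's by -0.1 kcal/mol; with its sign, as the tert-butyl member's barrier less the 4-cyanophenyl member's, the gap reads -2.6 kcal/mol and then -2.4 kcal/mol: a move of 0.2 kcal/mol.

Taking the counted pairs of the class together, 106 pairs of 82 reactions, the median size of a barrier's move is 0.1 kcal/mol, that of a gap's move 0.3 kcal/mol; 0.6 kcal/mol or less holds for eight of ten gaps; of the 92 pairs whose gap is called in electronic energy, the order is kept in free energy by 87, turned round by none and too close to call for 5; this pair is one of those counted.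

Should a further pair of this class come up, the gap in free energy is usually found within 0.6 kcal/mol of the gap in electronic energy; the barriers themselves move no further in this class: 0.1 kcal/mol in the median against 0.3 kcal/mol; these numbers are on the change of the kind of energy alone, not on how true the harmonic treatment is.

With 0.2 kcal/mol, the move of this pair's gap lies within the 0.6 kcal/mol that eight of ten keep; the tert-butyl member has the lower barrier in electronic energy and in free energy alike: the order holds.

How often such an estimate holds was counted on some computed cases of the class; for further cases it may hold less often.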